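`C[C:1](=O)[O:2]/[CH:4]=[CH:6]\[CH:9]=[N:3]\c1cccc(Cl)c1>>C[C:1](=O)[N:3](c1cccc(Cl)c1)/[CH:9]=[CH:6]\[CH:4]=[O:2]`

`C[Si](C)(C)C/[N:3]=[CH:9]/[CH:6]=[CH:4]\[O:2][C:1](C)=O>>C[Si](C)(C)C[N:3]([C:1](C)=O)/[CH:9]=[CH:6]\[CH:4]=[O:2]`

The pair shown is made of two reactions of a single class: each time, from left to right as drawn, a 1,5-shift of an acyl group from oxygen to nitrogen.

Both reactions share a chain of five atoms, running from O2 through C4, C6 and C9 to N3, and an acetyl group with C1 as its carbonyl carbon. On the left-hand side of each reaction, the acetyl group is bound to O2 as an ester, C4 carries that oxygen and is double-bonded to C6, and C9 is double-bonded to N3 as an imine. On the right-hand side, the acetyl group is bound to N3 as an amide, and O2 is the oxygen of an aldehyde at C4.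

The right-hand side has the new bond N3-C1, and O2-C1 is lost. C9-C6 and C4-O2 each rise to a double bond, while N3-C9 and C6-C4 each drop to a single bond.

The one group changed is the substituent on N3, an atom whose bonds change. It stands on N3 on both sides: on the left-hand side its neighbour there is C9, and on the right-hand side its neighbours are C9 and C1. In the 3-chlorophenyl member, a ring carbon is attached to N3, and the chlorine stands on the ring, meta to that carbon. In the (trimethylsilyl)methyl member, a methylene carbon is attached to N3, and the silicon, with its three methyl groups, stands on that methylene carbon.

A difference of 1.0 kcal/mol or less is too close to call; above that, the lower reaction energy is the more negative or less positive one; the structures of reactants and products were optimised once, at B3LYP-D3(BJ)/def2-SVP, and both levels use them; the four reaction energies are electronic energies, computed for the gas phase; for both members the reaction energy is taken between the reactant and the product, each at its lowest located minimum, right-hand side less left-hand side.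

The reaction energies at B3LYP/def2-SVP are 3.7 kcal/mol (the 3-chlorophenyl member) and -7.2 kcal/mol (the (trimethylsilyl)methyl member); the difference comes to 10.9 kcal/mol, and the lower value belongs to the (trimethylsilyl)methyl member.

At B3LYP-D3(BJ)/def2-SVP the 3-chlorophenyl member shows a reaction energy of -1.5 kcal/mol, the (trimethylsilyl)methyl member one of -8.6 kcal/mol; the two differ by 7.1 kcal/mol, with the (trimethylsilyl)methyl member the lower.

Subtracting the 3-chlorophenyl member's reaction energy from the (trimethylsilyl)methyl member's gives the energy of a formal exchange: the (trimethylsilyl)methyl member's reaction forwards, the 3-chlorophenyl member's backwards.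

The 3-chlorophenyl member's reaction energy shifts by -5.2 kcal/mol between B3LYP/def2-SVP and B3LYP-D3(BJ)/def2-SVP; the (trimethylsilyl)methyl member's shifts by -1.4 kcal/mol; with its sign, the difference is -10.9 kcal/mol before and -7.1 kcal/mol after the change, 3.8 kcal/mol apart.

For this class the count runs over 171 pairs, which draw on 150 reactions: signs aside, the median is 2.9 kcal/mol for a reaction energy's shift and 0.6 kcal/mol for a difference's change, and 2.2 kcal/mol bounds the change in eight pairs out of ten; of 112 pairs with a lower member at B3LYP/def2-SVP, that member is still the lower at B3LYP-D3(BJ)/def2-SVP in 101, the other one in none, and the call is too close in 11; this pair was itself counted for the class.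

If a pair is a new one of this class, take the difference at B3LYP-D3(BJ)/def2-SVP to be its value at B3LYP/def2-SVP: within 2.2 kcal/mol of that value eight times out of ten; the lower member stays the lower in 101 of 112 pairs that can be ranked; a difference changes by 0.6 kcal/mol in the median, a reaction energy on its own shifts by 2.9 kcal/mol: at least twice as much; agreement between the two settings is counted; the accuracy of either level is a separate matter.

Held against that rule, this pair's difference changes by 3.8 kcal/mol, outside the rule's 2.2 kcal/mol; the ranking is the same both times: the (trimethylsilyl)methyl member lies lower at B3LYP/def2-SVP and at B3LYP-D3(BJ)/def2-SVP.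

How often such an estimate holds was counted on some computed cases of the class; for further cases it may hold less often.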